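A: Take `COc1ccccc1[C@@H:1]([CH3:6])[O:7][CH:3]=[O:2]>>COc1ccccc1[CH:1]=[CH2:6].[O:7]=[CH:3][OH:2]`. The forecaster thought that the carbonyl oxygen O2 would reach back for H6 on the methyl carbon C6, while C1-O7 would stretch and break.

B: What can be read off the drawing itself?

A: C1 carries the aryl ring with its ortho methoxy group, the methyl carbon C6 and the formate oxygen O7. H6-C6 and C1-O7 break, and H6-O2 forms. C6-C1 rises to a double bond, O7-C3 rises to a double bond and C3-O2 drops to a single bond. At the transition state the reacting atoms form a ring of six atoms. The step drawn here, read from left to right, is an ester pyrolysis (syn elimination of an acid from a carboxylic or carbonic ester).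

B: What barrier would somebody expect from the structures alone?

A: The forecaster argued that the electron-donating ring would stabilize positive charge at C1 as C1-O7 lengthened. That should lower the barrier relative to a simple alkyl ester. The new double bond would be conjugated with the ring, and that should help as well. The forecaster expected a barrier somewhat below what a plain alkyl formate would need.

B: And the lengths of the changing bonds?

A: The forecaster reasoned that the same stabilization would encourage a long C1-O7, stretched well past a normal single bond. It assumed that the hydrogen on an unactivated methyl group would get no special help. H6 should sit roughly midway between C6 and O2 and should stay nearer C6.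

B: What look of the transition state comes out of that?

A: The forecaster judged that C1-O7 far advanced and the hydrogen transfer about midway would make a central transition state.

B: Now the calculation. How high is the climb?

A: For the energies, barriers are counted from the minimum at the reactant end of the path; unless something else is named they are given in electronic energy, in the gas phase, at ωB97M-V/def2-TZVP//B3LYP-D3(BJ)/def2-SVP. With the saddle point and the minima on both sides kept as optimised at B3LYP-D3(BJ)/def2-SVP, the barrier in electronic energy above the minimum at the reactant end of the path in the gas phase comes to 37.8 kcal/mol at B3LYP-D3(BJ)/def2-SVP, 46.5 kcal/mol at M06-2X/6-311+G(d,p), 41.1 kcal/mol at PBE0-D3(BJ)/def2-SVP, 44.4 kcal/mol at ωB97X-D/def2-SVP and 43.5 kcal/mol at ωB97M-V/def2-TZVP. The blind forecast of 41.0 kcal/mol for the barrier in electronic energy above the minimum at the reactant end of the path at ωB97M-V/def2-TZVP//B3LYP-D3(BJ)/def2-SVP in the gas phase came out 2.5 kcal/mol too low.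

B: And the reaction energy?

A: The step carries a reaction energy of 5.5 kcal/mol in electronic energy between the minima at the two ends of the path at ωB97M-V/def2-TZVP//B3LYP-D3(BJ)/def2-SVP in the gas phase.

B: Now the geometry, starting with the bond that loses its hydrogen.

A: The optimised structures have H6-C6 at 1.09 Å at the reactant end of the path and H6-C6 at 1.24 Å at the transition state. The forecast of 1.32 Å for H6-C6 came out 0.08 Å too long, which counts as a hit.

B: The carbon-oxygen bond?

A: Here the calculation has C1-O7 at 1.47 Å at the reactant end of the path and C1-O7 at 2.23 Å at the transition state. The forecast of 2.05 Å for C1-O7 came out 0.18 Å too short. On the receiving oxygen there is H6-O2 at 1.43 Å, and then H6-O2 at 0.99 Å at the product end of the path.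

B: What does the motion across the saddle point look like?

A: The saddle point carries a single imaginary frequency of 929i cm-1. H6-O2 makes up 57% of the stretching of the three forming and breaking bonds in the imaginary mode, H6-C6 makes up 40% of the stretching of the three forming and breaking bonds in the imaginary mode, and C1-O7 makes up 2% of the stretching of the three forming and breaking bonds in the imaginary mode. Its geometry also has an angle H6-C6-C1-O7 of -14° at the transition state. Next, by bond order is meant the Wiberg bond order in the IAO basis, by charge the IAO charge, at B3LYP-D3(BJ)/def2-SVP.

B: How far has each bond come, then?

A: The saddle point has H6-O2 with a bond order of 0.27 at the transition state, H6-C6 with a bond order of 0.56 and C1-O7 with a bond order of 0.22. Beside these stand C6-C1 with a bond order of 1.30, O7-C3 with a bond order of 1.51 and C3-O2 with a bond order of 1.46. H6-O2 stands at 36% of its change in bond order, and H6-C6 stands at 41% of its change in bond order. C1-O7 stands at 74% of its change in bond order. On average the three forming and breaking bonds stand at 50% of their change in bond order. The blind forecast that the transition state would be central holds: this is a central transition state.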